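In `CC(=O)O[C:5]1=[CH:1][C:8](=O)[C@H:7]1C>>CC(=O)O/[C:5]([CH:1]=[C:8]=O)=[CH:7]\C`, the reactant on the left is a four-membered ring of carbon atoms. C8 carries the ring's carbonyl oxygen, and its neighbour C7 bears a methyl group and a hydrogen. C5, on the other side of C7, bears the acetoxy group, and C1, which closes the ring between C5 and C8, bears a hydrogen. Reading across the arrow, C8-C7 breaks and the ring is gone. C8-C1 rises to a double bond, C5-C7 rises to a double bond, and C1-C5 drops to a single bond. The acetoxy group stays on C5, and the methyl group stays on C7.

The step drawn here, read from left to right, is an electrocyclic ring opening of a cyclobutenone to a vinylketene.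

The saddle point and the minima on both sides were optimised at B3LYP-D3(BJ)/def2-SVP in the gas phase, and each of the other levels discussed here is a single point on those geometries. Two questions are open. How high is the barrier for this step, and how far does that number differ from one level to another? Where does the open chain on the right lie against the ring on the left? Unless something else is named, an energy here is an electronic energy at B3LYP-D3(BJ)/def2-SVP in the gas phase and a barrier is counted from the reactant at its lowest located minimum.

The shifts come first, one level after another, beginning with a pair that shares a functional across two basis sets. Set against B3LYP-D3(BJ)/def2-SVP, M06-2X/6-31G(d)//B3LYP-D3(BJ)/def2-SVP raises the barrier, counted from the reactant at its lowest located minimum, by 4.1 kcal/mol; both barriers are in electronic energy in the gas phase. On the second basis set of this pair, set against B3LYP-D3(BJ)/def2-SVP, M06-2X/def2-TZVP//B3LYP-D3(BJ)/def2-SVP raises the barrier, counted from the reactant at its lowest located minimum, by 2.9 kcal/mol; both barriers are in electronic energy in the gas phase. Turning to another functional, set against B3LYP-D3(BJ)/def2-SVP, PBE0-D3(BJ)/def2-TZVP//B3LYP-D3(BJ)/def2-SVP raises the barrier, counted from the reactant at its lowest located minimum, by 1.8 kcal/mol; both barriers are in electronic energy in the gas phase. The remaining pair again holds one functional across two basis sets, and on its first member, set against B3LYP-D3(BJ)/def2-SVP, ωB97X-D/def2-SVP//B3LYP-D3(BJ)/def2-SVP raises the barrier, counted from the reactant at its lowest located minimum, by 5.3 kcal/mol; both barriers are in electronic energy in the gas phase. On its second member, set against B3LYP-D3(BJ)/def2-SVP, ωB97X-D/def2-TZVP//B3LYP-D3(BJ)/def2-SVP raises the barrier, counted from the reactant at its lowest located minimum, by 4.1 kcal/mol; both barriers are in electronic energy in the gas phase.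

What, then, are the barriers themselves? On the geometries optimised at B3LYP-D3(BJ)/def2-SVP, the saddle point's and those of the minima on both sides, the barrier in electronic energy above the reactant at its lowest located minimum in the gas phase comes to 23.0 kcal/mol at B3LYP-D3(BJ)/def2-SVP, 27.1 kcal/mol at M06-2X/6-31G(d), 25.9 kcal/mol at M06-2X/def2-TZVP, 24.8 kcal/mol at PBE0-D3(BJ)/def2-TZVP, 28.3 kcal/mol at ωB97X-D/def2-SVP and 27.1 kcal/mol at ωB97X-D/def2-TZVP.

The reaction energies take the same order of levels, opening with the level of the geometries. There the calculation arrives at a reaction energy that comes to -0.4 kcal/mol between the reactant and the product, each at its lowest located minimum, in electronic energy at B3LYP-D3(BJ)/def2-SVP in the gas phase. The first single point yields a reaction energy that comes to 3.3 kcal/mol between the reactant and the product, each at its lowest located minimum, in electronic energy at M06-2X/6-31G(d)//B3LYP-D3(BJ)/def2-SVP in the gas phase. Its partner on the second basis set yields a reaction energy that comes to 1.2 kcal/mol between the reactant and the product, each at its lowest located minimum, in electronic energy at M06-2X/def2-TZVP//B3LYP-D3(BJ)/def2-SVP in the gas phase. The next functional brings a reaction energy that comes to 3.9 kcal/mol between the reactant and the product, each at its lowest located minimum, in electronic energy at PBE0-D3(BJ)/def2-TZVP//B3LYP-D3(BJ)/def2-SVP in the gas phase. The remaining pair opens with a reaction energy that comes to 5.1 kcal/mol between the reactant and the product, each at its lowest located minimum, in electronic energy at ωB97X-D/def2-SVP//B3LYP-D3(BJ)/def2-SVP in the gas phase. It closes with a reaction energy that comes to 4.0 kcal/mol between the reactant and the product, each at its lowest located minimum, in electronic energy at ωB97X-D/def2-TZVP//B3LYP-D3(BJ)/def2-SVP in the gas phase.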